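`[H]/[N:6]=[CH:8]/[C:4](C)=[CH2:9].C=[CH:5]O`

What happens to these two molecules in this step, and how high is its barrier?

At the saddle point the reacting atoms form a ring of six, C5, H5, N6, C8, C4 and C9, in this reaction: `[H]/[N:6]=[CH:8]/[C:4](C)=[CH2:9].C=[CH:5]O>>C=[C:5](O)[CH2:9]/[C:4](C)=[CH:8]\[NH2:6]`. This step is classed by the bonds that change in it: a carbon-carbon bond forms, a hydrogen-nitrogen bond forms, a carbon-hydrogen bond breaks, a carbon-carbon single bond becomes a double bond, a carbon-carbon double bond becomes a single bond and a carbon-nitrogen double bond becomes a single bond; the other members are steps that start from two molecules, taken from a public data set and computed anew, that share this pattern. Membership goes by the changing bonds and by which of them share an atom, not by what else the molecules bear; the largest member has 9 non-hydrogen atoms.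

Take the molecules one at a time. One is an imine joined to an alkene: N6 carries one hydrogen and is double-bonded to C8, C8 carries one hydrogen and is singly bonded to C4, C4 carries a methyl group and is double-bonded to C9, and C9 is a methylene end. The other is vinyl alcohol: C5 carries the hydroxyl group and H5, and its double bond runs to a methylene carbon that bears no label. Between the two molecules, C9-C5 forms, C5-H5 breaks and N6-H5 forms. Along the chain of the imine, N6-C8 drops to a single bond, C4-C8 rises to a double bond and C9-C4 drops to a single bond. In the product, C9 is a methylene link between C4 and C5, C5 bears C9 where H5 stood, and N6 is an amino group with two hydrogens.

Measured from the separated molecules, the two barriers share one level, B3LYP-D3(BJ)/def2-SVP in the gas phase, which also gave geometries and harmonic frequencies; in this class two molecules meet at the saddle point. No vibration is ever at rest; what all of them keep at absolute zero is the zero-point energy, and its change enters the barrier. For this step the calculation gives 34.7 kcal/mol in electronic energy and 33.1 kcal/mol with zero-point energy: its correction is -1.6 kcal/mol. The class is counted over 48 steps: their median correction is -1.2 kcal/mol, and four in five of them fall between -2.0 kcal/mol and -0.3 kcal/mol; the step told here lies inside that range. On a further step of the class take 1.2 kcal/mol off the electronic barrier and keep a margin of 0.9 kcal/mol: that held in at least four of five counted steps. On this step the rule predicts 33.5 kcal/mol, the calculation finds 33.1 kcal/mol, 0.4 kcal/mol away, inside the margin. On the same geometries the more reliable ωB97M-V/def2-TZVP gives this step an electronic barrier of 42.9 kcal/mol.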